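`CS/[CH:2]=[CH:8]/[CH:1]=[CH2:5].CN(C)C(=O)[CH:3]=[CH2:6]`

What can be read off the structures as drawn? The diene `[CH2:5]=[CH:1]/[CH:8]=[CH:2]/SC` has a methylthio group on C2, at one end of its chain of C2, C8, C1 and C5, and a bare methylene at the other end, C5. Its partner is an alkene with a methylene end, C6, and a carbonyl group on C3: `[CH2:6]=[CH:3]C(=O)N(C)C` in the dimethylcarbamoyl member, `[CH2:6]=[CH:3]C(=O)OC` in the methoxycarbonyl member. Two bonds form, C5-C6 and C2-C3, while C1-C8 rises to a double bond and C8-C2, C5-C1 and C6-C3 each drops to a single bond. The varied group thus stands directly on an atom that gains a bond. The only change is what the carbonyl carbon carries beyond its oxygen: a nitrogen with two methyl groups, or a methoxy oxygen.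

What does that change do to the barrier? The drawing alone cannot answer, and a forecast has to start from the carbonyl group. The forecaster reasoned that an ester carbonyl would be a better acceptor than a tertiary amide carbonyl. It reasoned that the nitrogen lone pair would push electron density back toward the alkene, while the methoxy oxygen would donate less. The forecaster expected the dimethylamide group to twist away from the alkene and give up some conjugation at the transition state. The forecaster expected the methoxycarbonyl member to have the lower barrier, and it guessed the size of the gap.

What follows is electronic energy at ωB97M-V/def2-TZVP on geometries from B3LYP-D3(BJ)/def2-SVP in the gas phase wherever nothing else is named, with each barrier counted from the separated molecules. On the order of the two members, the blind forecast that the methoxycarbonyl member would have the lower barrier does not hold: the barrier in electronic energy above the separated molecules at ωB97M-V/def2-TZVP//B3LYP-D3(BJ)/def2-SVP in the gas phase for the dimethylcarbamoyl member, 13.3 kcal/mol, is lower than that for the methoxycarbonyl member, 14.8 kcal/mol. The blind forecast of 2.0 kcal/mol for the gap by which the methoxycarbonyl member would lie below the other, both barriers taken in electronic energy above the separated molecules at ωB97M-V/def2-TZVP//B3LYP-D3(BJ)/def2-SVP in the gas phase, came out 3.5 kcal/mol too large. How far apart do the two barriers stand? The barrier in electronic energy above the separated molecules at ωB97M-V/def2-TZVP//B3LYP-D3(BJ)/def2-SVP in the gas phase of the methoxycarbonyl member lies 1.5 kcal/mol above that of the dimethylcarbamoyl member.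

What has to be known next is how the new bonds stand at each transition state. The bond orders are of Wiberg's kind, in the IAO basis and the charges are IAO charges, at B3LYP-D3(BJ)/def2-SVP. The varied group stands on C3. The bond to ask about is C2-C3, beside its partner C5-C6. C5-C6 is further along than C2-C3 at the transition state of the dimethylcarbamoyl member. And in the other member? At the transition state of the methoxycarbonyl member, C2-C3 is less advanced than C5-C6. Where on the path does each transition state stand? The transition state is early in both members. What of the remaining measures at the saddle point? The two members are about the same in the mean share of their change in bond order that the two forming bonds have made, the charge on C5, the charge on C2, the charge on C6, the charge on C3 and the synchronicity, all at the transition state.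

Where does the step end? The reaction energy in electronic energy between the separate, relaxed molecules of the two sides at ωB97M-V/def2-TZVP//B3LYP-D3(BJ)/def2-SVP in the gas phase for the dimethylcarbamoyl member, -46.8 kcal/mol, and that for the methoxycarbonyl member, -45.9 kcal/mol, are about the same.

One last question is whether the order of the two members depends on the method. The barrier in electronic energy above the separated molecules at B3LYP-D3(BJ)/def2-SVP in the gas phase for the methoxycarbonyl member, 6.8 kcal/mol, is higher than that for the dimethylcarbamoyl member, 5.3 kcal/mol.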